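`O=[C:9]=[CH:7]Cl.COC=[C:4]=[O:6]`

Two bonds have to be made: C7-C4 forms and C9-O6 forms. Two others lose order: C7-C9 drops to a single bond, and C4-O6 drops to a single bond. Whose atoms are these? C7 and C9 belong to `O=[C:9]=[CH:7]Cl`, C4 and O6 to `COC=[C:4]=[O:6]`, so each molecule gives up one of its two adjacent double bonds. The chlorine stays on C7, and the carbon bearing the methoxy group stays doubly bonded to C4. The product, `CO/C=C1/OC(=O)[C@H]1Cl`, carries a four-membered ring. The step drawn here, read from left to right, is a [2+2] cycloaddition of two ketenes to a 4-alkylidene beta-lactone (the diketene type).

A sceptic asks what one figure for this step means. How high is the barrier? High above what? How far does the answer move when the method changes? Each question stays open until it has its number, and the terms come before any figure. The level is ωB97M-V/def2-TZVP//B3LYP-D3(BJ)/def2-SVP in the gas phase and the energies are given in electronic energy, unless something else is named; a barrier is counted from the separated molecules.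

With those terms in place, the calculation finds a 13.9 kcal/mol barrier in electronic energy above the separated molecules at ωB97M-V/def2-TZVP//B3LYP-D3(BJ)/def2-SVP in the gas phase. Where else can the count begin? The same saddle point has an 18.2 kcal/mol barrier in electronic energy above the complex of the two partners at ωB97M-V/def2-TZVP//B3LYP-D3(BJ)/def2-SVP in the gas phase. How far apart do the two zeros lie at the level of the geometry itself? Counted from the complex of the two partners the barrier in electronic energy at B3LYP-D3(BJ)/def2-SVP in the gas phase is 7.5 kcal/mol higher than counted from the separated molecules. Keep basis-set superposition in mind: with a double-zeta basis, partners that sit close use each other's basis functions, so the complex and the saddle point both come out a few kcal/mol too low relative to the separated molecules.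

There remains the method. Saddle point and minima are kept as they are, and only the energy evaluation changes. What does each level give for the count from the separated molecules? In the calculation, the barrier in electronic energy above the separated molecules in the gas phase, always with the saddle point and the minima on both sides as optimised at B3LYP-D3(BJ)/def2-SVP, comes to 11.3 kcal/mol at B3LYP-D3(BJ)/def2-SVP, 10.7 kcal/mol at B3LYP-D3(BJ)/6-31G(d), 14.6 kcal/mol at ωB97X-D/def2-SVP and 13.9 kcal/mol at ωB97M-V/def2-TZVP. Each of these can be held against the level of the geometry. What happens when the functional stays and the basis set is changed? Going from B3LYP-D3(BJ)/def2-SVP to B3LYP-D3(BJ)/6-31G(d)//B3LYP-D3(BJ)/def2-SVP, in electronic energy in the gas phase, moves the barrier, counted from the separated molecules, by 0.6 kcal/mol, which counts as about the same. And what happens when the basis set stays and the functional is changed? Going from B3LYP-D3(BJ)/def2-SVP to ωB97X-D/def2-SVP//B3LYP-D3(BJ)/def2-SVP, in electronic energy in the gas phase, raises the barrier, counted from the separated molecules, by 3.3 kcal/mol.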